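The hydrazone `C/[C:5](C[O:2][CH:3]=O)=[N:7]/N` carries a methyl group and a methylene group on its imine carbon C5, and that methylene group bears the formate ester through O2. The imine nitrogen N7 bears an amino group, and the formyl carbon C3, bonded to O2, bears a hydrogen and a carbonyl oxygen. The step as drawn is `C/[C:5](C[O:2][CH:3]=O)=[N:7]/N>>C[C@@:5]1([N:7](N)[CH:3]=O)C[O:2]1`. Sorted by what happens to the bonds, this step stands with steps that start from one molecule, from a public data set, recomputed alike, in which likewise a carbon-nitrogen bond forms, a carbon-oxygen bond forms, a carbon-oxygen bond breaks and a carbon-nitrogen double bond becomes a single bond. In the steps of one class the same bonds change and the same ones share an atom; the members have at most 9 non-hydrogen atoms. One molecule rearranges here, and its reacting atoms lie in two separate groups of the chain: the ester at one end and the imine at the other. C3-O2 breaks and C3-N7 forms, so the formyl group leaves the oxygen for the imine nitrogen. C5-O2 forms in the same step, and C5-N7 drops to a single bond. At the saddle point the reacting atoms C3, O2, C5 and N7 form a ring of four atoms. The product `C[C@@:5]1([N:7](N)[CH:3]=O)C[O:2]1` is an epoxide, and its new three-membered ring consists of C5, O2 and the methylene carbon. C5 is now a stereocentre that bears the methyl group and N7, while N7 bears the amino group and the formyl group. The geometries come from B3LYP-D3(BJ)/def2-SVP; the barriers, electronic energies in the gas phase, count from the minimum at the reactant end of the path. This step's barrier reads 76.1 kcal/mol at B3LYP/def2-SVP and 75.4 kcal/mol at B3LYP-D3(BJ)/def2-SVP, a move by -0.7 kcal/mol. Eight of ten of the 74 steps of its class computed alike show a move between -1.6 kcal/mol and +0.2 kcal/mol, with a median of -0.4 kcal/mol: this step lies inside that span. A small median move, -0.4 kcal/mol: the allowance is what to mind; for a next step computed alike expect the barrier at B3LYP-D3(BJ)/def2-SVP within 1.2 kcal/mol of its barrier at B3LYP/def2-SVP plus the class's median: eight of ten or more of the counted steps lay inside. This step's own barriers, 76.1 kcal/mol at B3LYP/def2-SVP and 75.4 kcal/mol at B3LYP-D3(BJ)/def2-SVP, differ by 0.7 kcal/mol; with the median added the sum reads 75.7 kcal/mol and misses by 0.3 kcal/mol: within the allowance. This step belongs to the 74 steps counted.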